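Which groups sit on or next to the reacting atoms? The reaction as drawn holds the answer in its structures: `[CH3:3][OH:8].C[C@H](C(F)(F)F)[CH:2]=[O:6]>>[CH2:3]=[O:8].C[C@H](C(F)(F)F)[CH2:2][OH:6]`.

The step drawn here, read from left to right, is an uncatalysed transfer of two hydrogens from an alcohol to a carbonyl group.

What does the alcohol bring? It is methanol, `[CH3:3][OH:8]`, the smallest of the alcohols, with no carbon substituent at all. C3 bears H3, two further hydrogens and O8, and O8 bears H8. The two hydrogens that leave this molecule sit on neighbouring atoms.

What does the carbonyl partner bring? It is an aldehyde, `C[C@H](C(F)(F)F)[CH:2]=[O:6]`. C2 bears one hydrogen, the double bond to O6 and a stereocentre. That stereocentre carries a methyl group, a trifluoromethyl group and a hydrogen. The trifluoromethyl group therefore stands one carbon away from C2, and its fluorines lie on no reacting atom. O6 is bonded to C2 alone.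

Which bonds are lost on the methanol side? H3-C3 breaks and O8-H8 breaks, one bond at each of the two neighbouring atoms, and C3-O8 rises to a double bond.

Where do the two hydrogens end up? Each stays on an atom of the element it left: H3-C2 forms, carbon to carbon, and H8-O6 forms, oxygen to oxygen. C2-O6 drops to a single bond.

What is new in the products? Methanol has become formaldehyde, `C=O`, and the aldehyde has become a primary alcohol, `C[C@@H]([CH2:2][OH:6])C(F)(F)F`, with a hydroxyl group at O6. No carbon-carbon bond changes, and the stereocentre is drawn with its configuration untouched.

The geometries come from B3LYP-D3(BJ)/def2-SVP; the barriers, electronic energies in the gas phase, count from the separated molecules.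

This step's barrier reads 19.6 kcal/mol at B3LYP-D3(BJ)/def2-SVP and 29.0 kcal/mol at ωB97M-V/def2-TZVP, a move by +9.4 kcal/mol. Among the 92 steps of its class computed alike the median move is +9.1 kcal/mol; between +8.6 kcal/mol and +9.9 kcal/mol lie eight of ten: this step lies inside that span. What to allow for on a next step of this class computed alike: 0.8 kcal/mol around the barrier at B3LYP-D3(BJ)/def2-SVP with the class's median added, as in eight of ten or more of these steps. This step's own sum, 28.7 kcal/mol, misses its barrier at ωB97M-V/def2-TZVP by 0.3 kcal/mol: within the allowance; taken as it is, the barrier at B3LYP-D3(BJ)/def2-SVP misses that at ωB97M-V/def2-TZVP by 9.4 kcal/mol; this step is itself among the 92 steps counted.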